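In the anion `CC(C)[C:3](C)(C)[C:5](=[O:9])[N-:6][Cl:7]`, the negative charge stands on N6, which also carries Cl7 and is bonded to the carbonyl carbon C5. On its other side, C5 is bonded to C3, a quaternary carbon with two methyl groups and an isopropyl group. The step as drawn runs `CC(C)[C:3](C)(C)[C:5](=[O:9])[N-:6][Cl:7]>>CC(C)[C:3](C)(C)[N:6]=[C:5]=[O:9].[Cl-:7]`. The step drawn here, read from left to right, is a Hofmann rearrangement of an N-haloamide anion to an isocyanate and a halide ion.

One new bond forms, C3-N6. Two bonds break, C3-C5 and N6-Cl7. C5-N6 rises to a double bond. C3 is therefore bonded to N6 in the product, and C5 stands between N6 and O9. Cl7 ends as a free halide ion.

What, then, is the barrier of this step? The word covers several numbers for one saddle point. Which kind of energy is being quoted, and how much does the figure move with that choice? How far does it move with the level of theory, and how far with the surrounding medium?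

A starting value needs a convention. What follows is electronic energy at ωB97M-V/def2-TZVP on geometries from B3LYP-D3(BJ)/ma-def2-SVP (with p functions on hydrogen) in a conductor-like polarizable continuum model of water, with each barrier counted from the reactant at its lowest located minimum, wherever nothing else is named; the geometries were optimised in that medium too. The calculation places the step at a barrier of 20.2 kcal/mol above the reactant at its lowest located minimum, in electronic energy at ωB97M-V/def2-TZVP//B3LYP-D3(BJ)/ma-def2-SVP (with p functions on hydrogen) in a conductor-like polarizable continuum model of water. The structures stay the same from here on.

Zero-point energy is the first term to enter, and the step then stands at a barrier of 18.8 kcal/mol above the reactant at its lowest located minimum, in electronic energy with zero-point energy at ωB97M-V/def2-TZVP//B3LYP-D3(BJ)/ma-def2-SVP (with p functions on hydrogen) in a conductor-like polarizable continuum model of water. The enthalpy of activation is the difference in enthalpy between the saddle point and the reactant. In enthalpy the step has a barrier of 19.0 kcal/mol above the reactant at its lowest located minimum, in enthalpy at ωB97M-V/def2-TZVP//B3LYP-D3(BJ)/ma-def2-SVP (with p functions on hydrogen) in a conductor-like polarizable continuum model of water. Passing to free energy with harmonic vibrations, the computed step arrives at a barrier of 18.2 kcal/mol above the reactant at its lowest located minimum, in free energy (harmonic, 1 atm) at ωB97M-V/def2-TZVP//B3LYP-D3(BJ)/ma-def2-SVP (with p functions on hydrogen) in a conductor-like polarizable continuum model of water. The low modes can be handled in another way, and that free energy comes to a barrier of 18.3 kcal/mol above the reactant at its lowest located minimum, in free energy (low modes after Grimme, 1 atm) at ωB97M-V/def2-TZVP//B3LYP-D3(BJ)/ma-def2-SVP (with p functions on hydrogen) in a conductor-like polarizable continuum model of water. The standard state is the remaining choice of this kind. For harmonic free energy, its change leads to a barrier of 18.2 kcal/mol above the reactant at its lowest located minimum, in free energy (harmonic, 1 M) at ωB97M-V/def2-TZVP//B3LYP-D3(BJ)/ma-def2-SVP (with p functions on hydrogen) in a conductor-like polarizable continuum model of water. With the low modes handled in that other way, the same change leads to a barrier of 18.3 kcal/mol above the reactant at its lowest located minimum, in free energy (low modes after Grimme, 1 M) at ωB97M-V/def2-TZVP//B3LYP-D3(BJ)/ma-def2-SVP (with p functions on hydrogen) in a conductor-like polarizable continuum model of water.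

Next comes the method itself, on unchanged geometries. Level after level on the same structures (the saddle point and the minima on both sides, from B3LYP-D3(BJ)/ma-def2-SVP (with p functions on hydrogen)), the barrier in electronic energy above the reactant at its lowest located minimum in a conductor-like polarizable continuum model of water reads 12.2 kcal/mol at B3LYP-D3(BJ)/ma-def2-SVP (with p functions on hydrogen), 17.9 kcal/mol at PBE0-D3(BJ)/def2-TZVP, 19.3 kcal/mol at ωB97X-D/def2-TZVP and 20.2 kcal/mol at ωB97M-V/def2-TZVP.

The surrounding medium is the remaining question, and three continuum media stand side by side. Taking them in turn, the barrier, counted from the reactant at its lowest located minimum, falls by 4.8 kcal/mol on the way from the gas phase into a conductor-like polarizable continuum model of dichloromethane, at B3LYP-D3(BJ)/ma-def2-SVP (with p functions on hydrogen), both on the geometries optimised in a conductor-like polarizable continuum model of water, in electronic energy. Next, the barrier, counted from the reactant at its lowest located minimum, falls by 5.6 kcal/mol on the way from the gas phase into a conductor-like polarizable continuum model of acetonitrile, at B3LYP-D3(BJ)/ma-def2-SVP (with p functions on hydrogen), both on the geometries optimised in a conductor-like polarizable continuum model of water, in electronic energy. Finally, the barrier, counted from the reactant at its lowest located minimum, falls by 5.8 kcal/mol on the way from the gas phase into a conductor-like polarizable continuum model of water, at B3LYP-D3(BJ)/ma-def2-SVP (with p functions on hydrogen), both on the geometries optimised in a conductor-like polarizable continuum model of water, in electronic energy.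

The path leads on to the isocyanate and the halide ion. The step has a -50.2 kcal/mol reaction energy between the minima at the two ends of the path, in electronic energy at B3LYP-D3(BJ)/ma-def2-SVP (with p functions on hydrogen) in a conductor-like polarizable continuum model of water. The step also has a -42.1 kcal/mol reaction energy between the minima at the two ends of the path, in electronic energy at ωB97M-V/def2-TZVP//B3LYP-D3(BJ)/ma-def2-SVP (with p functions on hydrogen) in a conductor-like polarizable continuum model of water.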